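The reactant `N#C[C:2]1=[C:4](c2cc(F)cc(F)c2)[C@@H:5]2O[C@H:7]1[CH:6]=[CH:1]2` is a bicycle whose two bridgehead carbons, C5 and C7, each carry one hydrogen and are linked through a bridging oxygen atom. Next to C5 stands C4, which bears a difluorophenyl group with its fluorine atoms at both meta positions; next to C7 stands C2, which bears the cyano group. C2 and C4 are joined by a double bond. The other carbon bridge consists of C1 and C6, also joined by a double bond, each carrying one hydrogen, with C1 bonded to C5 and C6 bonded to C7. The molecule holds a carbocycle of six atoms, C1, C6, C7, C2, C4 and C5, and the oxygen spans it to give two five-membered rings. One of these, made of the oxygen, C5, C1, C6 and C7, already contains every ring atom of furan.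

The whole change is written `N#C[C:2]1=[C:4](c2cc(F)cc(F)c2)[C@@H:5]2O[C@H:7]1[CH:6]=[CH:1]2>>N#C[C:2]#[C:4]c1cc(F)cc(F)c1.o1[cH:5][cH:1][cH:6][cH:7]1`. Read backwards, this is the addition of furan across the triple bond of the alkyne. Two bonds break, C5-C4 and C7-C2, and these are the two that tie the furan atoms to the alkene carbons. One of them ends at the carbon with the aryl group, the other at the carbon with the cyano group. C5-C1 and C6-C7 each rise to a double bond, C1-C6 drops to a single bond, and C2-C4 becomes a triple bond. Going round the carbocycle, every one of its bonds changes, and a step up in order alternates with a step down. C5 and C7 each have four neighbours in the reactant and three in furan; C2 and C4 have three in the reactant and two in the alkyne. The two carbon-oxygen bonds, the hydrogens, the cyano group and the aryl group all stay where they are drawn.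

Energies are electronic, at B3LYP-D3(BJ)/def2-SVP; the barrier is counted from the minimum at the reactant end of the path; each number in a solvent rests on single points at the gas-phase geometries and is set against the gas phase; 0.5 kcal/mol or less counts as about the same. The calculation finds a barrier of 32.9 kcal/mol in the gas phase for this cleavage. In acetonitrile the conductor-like model lowers the barrier by 0.7 kcal/mol and SMD lowers it by 0.1 kcal/mol: the second counts as about the same as in the gas phase. In toluene the conductor-like model lowers the barrier by 0.3 kcal/mol and SMD raises it by 0.2 kcal/mol: both count as about the same as in the gas phase. Between the two solvents in the conductor-like model the barrier differs by 0.4 kcal/mol, which counts as about the same. By charge is meant the IAO charge. The labelled atoms are the ring carbons C1, C2, C4, C5, C6 and C7 as drawn: at them C5-C4 and C7-C2 break, C5-C1 and C6-C7 rise to double bonds, C1-C6 drops to a single bond, and C2-C4 becomes a triple bond. The labelled atoms bear about as much charge, whatever its sign, at the transition state as at the reactant end of the path. Of every 100 steps computed alike whose labelled atoms bear about as much charge, signs aside, at the transition state, acetonitrile in the conductor-like model lowers the barrier in 46, leaves it about the same in 36 and raises it in 18: this step is one of the 46 with the lower barrier; in SMD acetonitrile leaves this step's barrier about the same.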